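The exam question: by which sequence of bond changes, and over what barrier, does the step `CO[CH:3]=[CH2:6].C[CH:7](C)[C:2](=O)O>>CO[CH:3]([CH2:6][C:2](=O)O)[CH:7](C)C` take place?

Start with the groups on the reacting atoms. In the vinyl ether, C3 carries the methoxy group and one hydrogen, and its double bond joins it to the terminal methylene carbon C6. In the acid, C7 carries two methyl groups and one hydrogen, and it is bonded to the carboxyl carbon C2, which bears the carbonyl oxygen and the hydroxyl group. Comparing the two sides of the drawn reaction, the carboxyl group ends up on C6 and the isopropyl group ends up on C3, while the methoxy group stays on C3. So C2-C6 forms, C7-C3 forms and C7-C2 breaks, and C3-C6 drops to a single bond. No hydrogen moves. The reacting atoms C2, C3, C6 and C7 form a ring of four atoms at the transition state.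

The forecaster judged this a thermally disfavoured four-centre insertion that must break a strong carbon-carbon bond, and it expected a barrier above any ordinary addition. The forecaster reasoned that the methoxy group made C6 the nucleophilic end of the alkene and that C3 could carry positive charge beside the oxygen. It reasoned that the carboxyl carbon C2 was the electrophilic site of the acid. The natural opening motion should then be C6 reaching toward C2, which should push positive character onto C3. Only then would the isopropyl group have an incentive to migrate, and C7 should swing over to C3 while the C7-C2 bond would loosen. The forecaster concluded that the path would run in two stages within one barrier, addition and then alkyl shift. It expected the migration of a secondary alkyl group to be the hardest part, so the transition state should sit late.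

Now to the calculated path, taken from the reactant end onward. For the numbers, what follows is electronic energy at B3LYP-D3(BJ)/def2-SVP in the gas phase wherever nothing else is named, with each barrier counted from the complex of the two partners. The bond orders are of Wiberg's kind, in the IAO basis.

Three bonds are to be watched along the way: C2-C6, C7-C2 and C7-C3. Take them at a point on the climb. 25% into the stretch of the path in which the bonds change, the electronic energy at B3LYP-D3(BJ)/def2-SVP in the gas phase stands at 54.2 kcal/mol above the complex of the two partners; C7-C3 is 2.58 Å long (bond order 0.02), C2-C6 is 1.80 Å long (0.50), C7-C2 is 1.64 Å long (0.88).

Next comes the top of the climb. Where does it lie? The transition state lies at 47% of the stretch of the path in which the bonds change. How high does it stand? The calculation gives a 78.9 kcal/mol barrier in electronic energy above the complex of the two partners at B3LYP-D3(BJ)/def2-SVP in the gas phase. Beside it stands an 81.8 kcal/mol barrier in electronic energy above the complex of the two partners at ωB97M-V/def2-TZVP//B3LYP-D3(BJ)/def2-SVP in the gas phase. On the height of the saddle point, the blind forecast of 58.0 kcal/mol for the barrier in electronic energy above the complex of the two partners at B3LYP-D3(BJ)/def2-SVP in the gas phase came out 20.9 kcal/mol too low.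

What do the changing bonds look like at the top? At the transition state, C7-C3 is less advanced than C2-C6, and C2-C6 is further along than C7-C2 at the transition state. Regarding its place along the path, the blind forecast that the transition state would be late does not hold: judged by how far the bond changes have come, the transition state is central.

Do the bonds change together or one after the other? Each bond has its own midpoint on the path. C2-C6 is half changed at 25% of the stretch of the path in which the bonds change, C7-C2 is half changed at 49% of that stretch, and C7-C3 is half changed at 61% of that stretch. Along the path C2-C6 changes before C7-C2. As to the sequence, the blind forecast that C2-C6 would change before C7-C3 along the path holds: along the path C2-C6 changes before C7-C3. The forecast that the path would run in two stages does not hold: along the path the bonds change in one stage.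

Beyond the saddle point, the same three bonds are the ones to read again, with the carbon C7 now between its old partner C2 and its new partner C3. 74% into the stretch of the path in which the bonds change, the electronic energy at B3LYP-D3(BJ)/def2-SVP in the gas phase stands at 55.4 kcal/mol above the complex of the two partners; C7-C3 is 2.23 Å long (bond order 0.67), C2-C6 is 1.50 Å long (0.95), C7-C2 is 2.42 Å long (0.08).

At 74% of that stretch the path is not yet at its end: the energy there lies 70.7 kcal/mol above the minimum at the product end of the path. The calculation finds a reaction energy in electronic energy between the minima at the two ends of the path at B3LYP-D3(BJ)/def2-SVP in the gas phase that comes to -15.3 kcal/mol.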